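The bonds stay the same on both sides of this step. Every atom keeps its partners, and the two ends share one drawing.

`[CH2:6]1[N:7]([C:4](=[O:3])[CH2:1][CH3:2])[CH2:5]C1Nc1ncnc2n(c(nc12)-c1cnn(CC)c1C)C`

I read the molecule along its chain. A five-membered ring with two adjacent nitrogens carries an ethyl group and a methyl group. That ring is joined to a fused pair of rings, one with six members and one with five, and a methyl group sits on a nitrogen of the five-membered one. An amino link leads from the six-membered ring to a four-membered ring. N7 sits in that four-membered ring, between C5 and C6. On N7 hangs the carbonyl carbon C4, which carries O3 and an ethyl group, C1-C2.

The motion is a turn around the carbon-nitrogen bond of a tertiary amide. My axis is C4-N7, with the ring on one end and the carbonyl on the other. OrbMol v2 (a neural network potential) supplied both geometries and energies. C5 and C6 are alike in the drawing, so any gap between the ends comes from the shape of the rest.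

Which ring carbon holds the side of O3 at each end? How far does the axis bond stretch on the way? What happens to N7? Does the ethyl group stay put? What does the crossing cost, and do the ends come out level?

I take the shape at three points: at the outset, at the top, at the finish. The side of O3 is held by C5 at the outset and by C6 at the finish. The torsion O3-C4-N7-C5 moves from about 15° through 52° at the top to about -160°. The torsion angle O3-C4-N7-C6 goes from about 155° through -50° at the top to about -15°. At the top both groups on N7 lean toward O3, one on each face of the carbonyl plane. C4-N7 goes from 1.36 Å through 1.44 Å at the top to 1.35 Å. The angle sum at N7 is 351° at the outset, about 320° at the top and 353° at the finish. At the top C4-O3 is 1.20 Å; it is 1.22 Å at the outset and 1.22 Å at the finish. C4-C1 runs from 1.52 Å through 1.50 Å at the top to 1.51 Å. The group joined through C1-C4 turns as well. At the outset the dihedral angle C2-C1-C4-O3 is about 0°, at the top -118°, at the finish about 75°. Just one of the two paths over the top was calculated.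

Now I turn to the energies. The measure is gas-phase electronic energy, from the starting form. The path crosses a barrier of 14.6 kcal/mol. The path was traced from a single starting conformer. End minus start comes to 0.7 kcal/mol, and the two count as level. The potential approximates ωB97M-V/def2-TZVPD.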